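Study notes, for my own later use. At the reactant end there are two separate molecules, each with its bonds as drawn, and the whole step reads `c1csc([C:1]#[N+:2][O-:8])c1.C[C:4](Br)=[CH2:3]>>C[C@:4]1(Br)[C:1](c2cccs2)=[N:2][O:8][CH2:3]1`. The step drawn here, read from left to right, is a 1,3-dipolar cycloaddition of a nitrile oxide to an alkene.

Take the left partner. C1 carries the thiophene ring, attached through the ring carbon next to sulfur, and it is drawn with a triple bond to N2. N2 holds the formal positive charge and is joined to O8, which holds the formal negative charge. So the chain runs C1, N2, O8, with a carbon at one end and an oxygen at the other.

Now the right partner. C4 bears a methyl group and a bromine atom and is drawn with a double bond to C3, a methylene end. The two alkene carbons differ: C4 is the substituted one, and C3 carries two hydrogens.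

Across the arrow, C1 ends up bonded to C4 and O8 ends up bonded to C3, so two bonds form: C1-C4 and O8-C3. C4-C3 drops to a single bond. C1-N2 is drawn triple on the left and double on the right. The drawn product has a five-membered ring of C1, N2, O8, C3 and C4. The thiophene ring stays on C1 and takes part in none of the drawn changes. The methyl group and the bromine atom stay on C4, which now has four different groups on it.

What the drawings leave open is the energy between these two ends. For all of that: unless the sentence names something else, read every energy as electronic energy at B3LYP-D3(BJ)/def2-SVP in the gas phase and every barrier as measured from the complex of the two partners. The bond orders are of Wiberg's kind, in the IAO basis.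

The atoms to watch are C1 and C4 on one side, and O8 and C3 on the other. 1% into the stretch of the path in which the bonds change, the electronic energy at B3LYP-D3(BJ)/def2-SVP in the gas phase stands at 10.1 kcal/mol above the complex of the two partners; C1-C4 is 2.63 Å long (bond order 0.04), O8-C3 is 2.48 Å long (0.06).

Where does the transition state lie? The transition state is reached at 37% of the stretch of the path in which the bonds change.

And is it early or late? Early or late is judged here by the bond orders: on average the two forming bonds have come 30% of their way at the transition state (early under 40%, late over 60%), which makes it early; the place on the way, in per cent of the stretch, is a second measure.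

How high is it? The climb there comes out as an 18.8 kcal/mol barrier at B3LYP-D3(BJ)/def2-SVP in the gas phase, in electronic energy, above the complex of the two partners. Beside that stands a 21.3 kcal/mol barrier at ωB97M-V/def2-TZVP//B3LYP-D3(BJ)/def2-SVP in the gas phase, in electronic energy, above the complex of the two partners.

Along the path the bonds change in one stage.

Back to C1-C4 and O8-C3, beyond the transition state. 48% into the stretch of the path in which the bonds change, the electronic energy at B3LYP-D3(BJ)/def2-SVP in the gas phase stands at 16.8 kcal/mol above the complex of the two partners; C1-C4 is 2.08 Å long (bond order 0.46), O8-C3 is 2.08 Å long (0.42).

Note that the point at 48% of that stretch is not the path's end: its energy stands 51.3 kcal/mol above the minimum at the product end of the path. For the step as a whole the calculation gives a -34.5 kcal/mol reaction energy at B3LYP-D3(BJ)/def2-SVP in the gas phase, in electronic energy, between the minima at the two ends of the path. B3LYP-D3(BJ)/def2-SVP puts this step's reaction energy too high: on the same geometries ωB97M-V/def2-TZVP gives -42.6 kcal/mol.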